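Two drawings on my desk: `C=C1C[N:14](N)/[C:1]1=[N:11]\[H].[CH2:5]=[CH2:8]>>C=C(C[N:14](N)[CH2:8][CH3:5])[C:1]#[N:11]`, which I will call the first reaction, and `C/[CH:2]=[CH:10]\C.N[O:4][CH:13]=O>>C[CH:2]([CH:13]=O)[CH:10](C)[O:4]N`, the second reaction. Put the ring opening of the four-membered imine by ethene beside the addition of formyl hydroxylamine across the butene: how close do the two barriers lie in electronic energy, and which one stands higher in free energy?

Start with the drawing of the first reaction. The ring compound `C=C1C[N:14](N)/[C:1]1=[N:11]\[H]` is a four-membered ring of three carbons and one nitrogen. The ring nitrogen, N14, carries an amino group. Bonded to N14 is C1, the ring carbon of an imine: a double bond runs from C1 out of the ring to N11, and N11 carries the hydrogen H11. The ring carbon on the other side of C1 carries an exocyclic methylene group, and a plain ring methylene links that carbon back to N14. Ethene, `[CH2:5]=[CH2:8]`, brings C5 and C8, joined by their double bond, with hydrogens alone on them.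

Now count the changes. Two bonds form and two break. N11-H11 breaks and C5-H11 forms, which makes C5 the methyl end of an ethyl group. C8-N14 forms and N14-C1 breaks, which opens the four-membered ring. C8-C5 drops to a single bond. C1-N11, a double bond in the ring compound, is drawn as the triple bond of a cyano group in the product. Follow N11 through the drawing: it starts with a hydrogen on it and finishes bare, at the tip of that cyano group. At the transition state the reacting atoms form a ring of six atoms: H11, N11, C1, N14, C8 and C5. The product `C=C(C[N:14](N)[CH2:8][CH3:5])[C:1]#[N:11]` is an open chain. N14 now holds its amino group, the new ethyl group and a methylene that leads to an alkene carbon, and that alkene carbon bears the cyano group and the old exocyclic methylene. The ring, the imine and the double bond of ethene are gone; the cyano group and the ethyl group are new.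

The drawing of the second reaction has no ring in it at the start. The butene `C/[CH:2]=[CH:10]\C` is a four-carbon alkene with a methyl group on each of C2 and C10, the two methyl groups cis across the double bond. The formyl hydroxylamine `N[O:4][CH:13]=O` is a short chain: an amino group on O4, and O4 on the formyl carbon C13, which holds its own oxygen and hydrogen. Two bonds form and one breaks. C13-O4 breaks, C2-C13 forms and C10-O4 forms. C10-C2 drops to a single bond. At the transition state the reacting atoms form a ring of four atoms: C2, C13, O4 and C10. The product `C[CH:2]([CH:13]=O)[CH:10](C)[O:4]N` has the formyl group on C2 and the aminooxy group on C10, with a methyl group still on each of those carbons. The methyl groups and the carbon-oxygen double bond of the formyl group come through as they went in.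

Side by side, the drawings share one plain feature: an alkene takes up a new bond at each of its two carbons and ends with a single bond between them. The atoms handed over are another matter. The first reaction moves a hydrogen from nitrogen to carbon and puts a ring nitrogen on the other alkene carbon, while the second reaction hands a carbon and an oxygen to the butene. Read side by side, in the first reaction a hydrogen is among the atoms whose bonds form or break, in the second reaction none is; both start from two molecules and end as one; the two are paired because their electronic barriers lie within 5.0 kcal/mol, their heavy atoms within three, they share no molecule and are not of one class. Each drawing ends in an open chain that still carries its amino group.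

The level is ωB97M-V/def2-TZVP on geometries from B3LYP-D3(BJ)/def2-SVP in the gas phase throughout; each barrier is counted from the separated molecules. A frequency calculation at B3LYP-D3(BJ)/def2-SVP gives the zero-point and thermal terms; the temperature is 298.15 K. The first reaction's barrier in kcal/mol: electronic energy 49.7; with zero-point energy 48.8; enthalpy 47.7; free energy (harmonic, 1 atm) 60.0; free energy (low modes after Grimme, 1 M) 58.3. From electronic energy to free energy, the second reaction's barrier in kcal/mol reads 49.2 (electronic energy), 50.0 (zero-point energy added), 49.2 (enthalpy), 62.3 (free energy, harmonic, 1 atm), 60.7 (free energy, low modes after Grimme, 1 M). At 298.15 K a move of the standard state from 1 atm to 1 M takes 1.9 kcal/mol (RT ln 24.46) off both free-energy barriers: two molecules become one saddle point in each reaction. Apart from the standard state, the last step moves the first reaction's barrier by +0.2 and the second's by +0.3 kcal/mol: the low modes' treatment after Grimme.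

In electronic energy the two barriers lie within 1.0 kcal/mol of each other; in free energy (low modes after Grimme, 1 M) the second reaction's is the higher by 2.4 kcal/mol. Zero-point energy gives -1.7, the step to enthalpy -0.3, the step to free energy -0.8 and the last step -0.1 kcal/mol to the first reaction's barrier less the second's: in sum -2.9 kcal/mol, from +0.5 kcal/mol in electronic energy to -2.4 kcal/mol in free energy (low modes after Grimme, 1 M); a plus raises the first reaction's barrier against the second's. The largest of the four parts is that of zero-point energy; in 57 of every 100 pairs of this kind (a hydrogen at the changing bonds in one reaction alone; both from two molecules to one) chosen as this one is, computed alike, in which one step leads at all, the same step leads. With zero-point energy the first reaction's barrier changes by -0.9 and the second reaction's by +0.8 kcal/mol: the lower step is the first reaction's.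

N11-H11, the bond that breaks in the ring compound, joins the imine nitrogen outside the ring to its hydrogen. As drawn, the first reaction starts with eleven bonds to hydrogen, the second with eleven. The first reaction has eleven modes above 2,500 cm-1 in the two separate molecules and ten at the saddle point; the second has eleven and eleven; in both the first count equals the number of bonds to hydrogen atoms; N11-H11, the one bond to hydrogen that breaks in the first reaction, stands beside one such mode that is missing at its saddle point; the second reaction has no bond to hydrogen that breaks and keeps every such mode. Of the two zero-point steps the modes above 2,500 cm-1 give -5.2 in the first reaction and -0.2 kcal/mol in the second, the lower in the first reaction; all other modes together give +4.3 in the first and +1.0 kcal/mol in the second. The zero-point step is the lower where a hydrogen is among the atoms whose bonds form or break, as in 67 of 100 pairs of this kind; here every pair of the kind is counted, whichever step leads, and only the two zero-point steps are compared. Stretches of bonds to hydrogen make up the modes above 2,500 cm-1; the first reaction's saddle point has one such stretch fewer than the two separate molecules, that of the bond to hydrogen that breaks, and that stretch's zero-point energy comes off the barrier; all other modes together close again 3.3 kcal/mol of the gap of 5.0 kcal/mol that the modes above 2,500 cm-1 put between the two zero-point steps.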